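The reacting atoms can be read off the two partners as drawn. In `CC[CH:2]=[N+:5]=[N-:3]` the terminal carbon C2 carries an ethyl group and one hydrogen, and it is joined to the central nitrogen N5, which is joined in turn to the terminal nitrogen N3. In `FC(F)[C:1]#[CH:9]` the triple bond links C1, which bears the difluoromethyl group, to C9, which bears only a hydrogen. The ends of the first molecule are C2 and N3, the ends of the second are C1 and C9, and they can be paired in two ways.

On the substituted carbon at carbon path, drawn as `CC[CH:2]=[N+:5]=[N-:3].FC(F)[C:1]#[CH:9]>>CC[C@H:2]1[N:5]=[N:3][CH:9]=[C:1]1C(F)F`, C2 bonds to C1 and N3 bonds to C9. The difluoromethyl group then stands on the ring carbon joined to C2. On the substituted carbon at nitrogen path, drawn as `CC[CH:2]=[N+:5]=[N-:3].FC(F)[C:1]#[CH:9]>>CC[C@H:2]1[N:5]=[N:3][C:1](C(F)F)=[CH:9]1`, C2 bonds to C9 and N3 bonds to C1. Here the difluoromethyl group stands on the ring carbon joined to N3. Two bonds form on either path, and each product is a five-membered ring. In both products C2-N5 drops to a single bond, and the ring as drawn holds one double bond between C1 and C9 and another between N5 and N3.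

From the structures alone, a choice between the two pairings has to rest on the substituents. The forecaster reasoned that C2 would be the nucleophilic end of the dipole and that electron density would flow from it into the triple bond. It argued that the difluoromethyl group would polarize the triple bond and give C9 the larger share of the empty orbital. The forecaster thought that a bond between C2 and C1 would bring the ethyl group up against the carbon bearing the difluoromethyl group. It reasoned that a bond between C2 and C9 would leave the ethyl group facing only a hydrogen. The forecaster expected that the substituted carbon at nitrogen path would have the lower barrier.

Energies are given in electronic energy at ωB97M-V/def2-TZVP//B3LYP-D3(BJ)/def2-SVP in the gas phase and a barrier is counted from the separated molecules, unless something else is named. The blind forecast that the substituted carbon at nitrogen path would have the lower barrier does not hold: the barrier in electronic energy above the separated molecules at ωB97M-V/def2-TZVP//B3LYP-D3(BJ)/def2-SVP in the gas phase on the substituted carbon at nitrogen path, 10.0 kcal/mol, and that on the substituted carbon at carbon path, 9.1 kcal/mol, are about the same.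

The transition states come next, and here bond orders are Wiberg bond orders in the IAO basis, at B3LYP-D3(BJ)/def2-SVP. At each of them the reacting atoms form a ring of five. Along the substituted carbon at carbon path, C2-C1 stands at 26% of its change in bond order at the transition state of the substituted carbon at carbon path, and N3-C9 stands at 22% of its change in bond order. Turning to the substituted carbon at nitrogen path, C2-C9 stands at 30% of its change in bond order at the transition state of the substituted carbon at nitrogen path, and N3-C1 stands at 19% of its change in bond order.

Set side by side, the barrier in electronic energy above the separated molecules at ωB97M-V/def2-TZVP//B3LYP-D3(BJ)/def2-SVP in the gas phase of the substituted carbon at carbon path and that of the substituted carbon at nitrogen path lie 0.9 kcal/mol apart, which counts as about the same. The substituted carbon at carbon path and the substituted carbon at nitrogen path lie too close to name a winner.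

The two saddle points can still be compared one question at a time. For the two forming bonds taken as a pair, the mean share of their change in bond order that the two forming bonds have made at the transition state of the substituted carbon at nitrogen path, 24%, and that at the transition state of the substituted carbon at carbon path, 24%, are about the same. The transition state is early in both paths. On synchronicity, the synchronicity at the transition state of the substituted carbon at nitrogen path, 0.78, is smaller than that at the transition state of the substituted carbon at carbon path, 0.90. The two products differ in where C1 stands in the ring, and the reaction energy in electronic energy between the separate, relaxed molecules of the two sides at ωB97M-V/def2-TZVP//B3LYP-D3(BJ)/def2-SVP in the gas phase on the substituted carbon at nitrogen path, -62.7 kcal/mol, and that on the substituted carbon at carbon path, -63.4 kcal/mol, are about the same. A second pair of barriers remains, and the barrier in electronic energy above the separated molecules at B3LYP-D3(BJ)/def2-SVP in the gas phase on the substituted carbon at carbon path, 5.2 kcal/mol, is lower than that on the substituted carbon at nitrogen path, 6.9 kcal/mol.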